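`N[C:4]1=[CH:6][CH2:3][C:9]1=O`

Two bonds have to break: C3-C6 and C9-C4. Both are ring bonds of `NC1=CCC1=O`, written with labels as `N[C:4]1=[CH:6][CH2:3][C:9]1=O`. In that ring C4 bears the amino group, C9 bears the carbonyl oxygen, C6 is the other alkene carbon and C3 is the methylene carbon.

What is left when these two bonds are gone? C3 and C9 stay joined and leave as `[CH2:3]=[C:9]=O`. C4 and C6 stay joined and leave as `[CH:6]#[C:4]N`, with the amino group still on C4. In the drawn structures, C3-C9 rises to a double bond and C4-C6 rises to a triple bond. The whole step is `N[C:4]1=[CH:6][CH2:3][C:9]1=O>>O=[C:9]=[CH2:3].N[C:4]#[CH:6]`.

Which atoms take part at the saddle point? They are C3, C6, C4 and C9, and there they form a ring of four atoms.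

Where do the geometries come from, and how are the energies counted? The saddle point and the minima on both sides of it were optimised at B3LYP-D3(BJ)/def2-SVP, and every other level named below is a single point on those geometries. For what comes next, the level is B3LYP-D3(BJ)/def2-SVP in the gas phase and the energies are given in electronic energy, unless something else is named; a barrier is counted from the minimum at the reactant end of the path.

How high is the climb at the level of the geometries, and where does the path end? The calculation gives a 68.3 kcal/mol barrier in electronic energy above the minimum at the reactant end of the path at B3LYP-D3(BJ)/def2-SVP in the gas phase. For the two fragments against the ring it gives a reaction energy of 42.9 kcal/mol in electronic energy between the minima at the two ends of the path at B3LYP-D3(BJ)/def2-SVP in the gas phase.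

What does the same functional give once its dispersion term is left out? The calculation then gives a 69.1 kcal/mol barrier in electronic energy above the minimum at the reactant end of the path at B3LYP/def2-SVP//B3LYP-D3(BJ)/def2-SVP in the gas phase. The calculation finds that at B3LYP-D3(BJ)/def2-SVP, in electronic energy, the D3(BJ) dispersion term moves the barrier, counted from the minimum at the reactant end of the path, by 0.7 kcal/mol, which counts as about the same. The end of the path comes with a reaction energy of 42.1 kcal/mol in electronic energy between the minima at the two ends of the path at B3LYP/def2-SVP//B3LYP-D3(BJ)/def2-SVP in the gas phase.

What does the next functional give, with its own basis set? The calculation gives a 70.7 kcal/mol barrier in electronic energy above the minimum at the reactant end of the path at M06-2X/def2-TZVP//B3LYP-D3(BJ)/def2-SVP in the gas phase. Set against the level of the geometries, going from B3LYP-D3(BJ)/def2-SVP to M06-2X/def2-TZVP//B3LYP-D3(BJ)/def2-SVP, in electronic energy in the gas phase, raises the barrier, counted from the minimum at the reactant end of the path, by 2.4 kcal/mol. For the fragments the calculation gives a reaction energy of 37.8 kcal/mol in electronic energy between the minima at the two ends of the path at M06-2X/def2-TZVP//B3LYP-D3(BJ)/def2-SVP in the gas phase.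

And the remaining functional? Here the calculation gives a 71.9 kcal/mol barrier in electronic energy above the minimum at the reactant end of the path at ωB97M-V/def2-TZVP//B3LYP-D3(BJ)/def2-SVP in the gas phase, and for the fragments a reaction energy of 40.8 kcal/mol in electronic energy between the minima at the two ends of the path at ωB97M-V/def2-TZVP//B3LYP-D3(BJ)/def2-SVP in the gas phase. Set against the level of the geometries, going from B3LYP-D3(BJ)/def2-SVP to ωB97M-V/def2-TZVP//B3LYP-D3(BJ)/def2-SVP, in electronic energy in the gas phase, raises the barrier, counted from the minimum at the reactant end of the path, by 3.5 kcal/mol.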